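The reactant end of the path holds two separate molecules, and the step as drawn is `C[N+:5](=[CH2:6])[CH2-:4].C/[CH:9]=[CH:3]\CC#N>>C[N:5]1[CH2:6][C@H:9](C)[C@H:3](CC#N)[CH2:4]1`. As drawn, from left to right, this step is a 1,3-dipolar cycloaddition of an azomethine ylide to an alkene. In `[CH2:6]=[N+:5]([CH2-:4])C`, N5 carries a methyl group, a double bond to C6 and a single bond to C4; N5 bears the positive formal charge and C4 the negative one. In `C/[CH:9]=[CH:3]\CC#N`, C9 and C3 are joined by a double bond, C9 carries a methyl group, and C3 carries a methylene group that bears the cyano group. At this end of the path C6 and C9 share no bond, and C4 and C3 share none.

The product, `C[N:5]1[CH2:6][C@H:9](C)[C@H:3](CC#N)[CH2:4]1`, holds both new connections. C6-C9 forms and C4-C3 forms, and this closes a five-membered ring of N5, C6, C9, C3 and C4. C6-N5 drops to a single bond, and C9-C3 drops to a single bond. The ring keeps the methyl group on N5, the methyl group on C9 and the cyano-bearing methylene group on C3. The computed transition state is endo, with the methyl group as the reference group, and its reacting atoms form a ring of five atoms.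

Three questions are open: where the transition state lies on the path, how high it stands, and how far the two forming bonds have come there. For the numbers that answer them, energies are given in electronic energy at B3LYP-D3(BJ)/def2-SVP in the gas phase and a barrier is counted from the complex of the two partners, unless something else is named. In the same way, bond orders are Wiberg bond orders in the IAO basis and charges are IAO charges. The path has a single stage.

The atoms to watch are the pair C6 and C9 and the pair C4 and C3: the point at 1% of the stretch of the path in which the bonds change has an electronic energy at B3LYP-D3(BJ)/def2-SVP in the gas phase of 0.9 kcal/mol above the complex of the two partners, with 2.79 Å for C6-C9 (bond order 0.09), 2.86 Å for C4-C3 (0.08).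

Where does the transition state lie? The transition state comes at 31% of the stretch of the path in which the bonds change.

How high does it stand? The calculation gives a 3.0 kcal/mol barrier at B3LYP-D3(BJ)/def2-SVP in the gas phase, in electronic energy, above the complex of the two partners, beside a 4.9 kcal/mol barrier at ωB97M-V/def2-TZVP//B3LYP-D3(BJ)/def2-SVP in the gas phase, in electronic energy, above the complex of the two partners.

How far have the two forming bonds come at that point? The two forming bonds have made 23% of their change in bond order at the transition state, on average: by that measure (under 40% early, over 60% late) it is early; where it lies on the way, in per cent of the stretch, is another measure.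

Then C6-C9 and C4-C3 come up once more: the point at 98% of the stretch of the path in which the bonds change has an electronic energy at B3LYP-D3(BJ)/def2-SVP in the gas phase of 48.1 kcal/mol below the complex of the two partners, with 1.61 Å for C6-C9 (bond order 0.95), 1.70 Å for C4-C3 (0.93). At 98% of that stretch the path is not yet at its end: the energy there lies 13.4 kcal/mol above the minimum at the product end of the path. The step has a -61.5 kcal/mol reaction energy at B3LYP-D3(BJ)/def2-SVP in the gas phase, in electronic energy, between the minima at the two ends of the path.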